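Seen cold, with only the structures in hand, the first thought goes to the allyl group on sulfur: `C[C:8](=[CH2:4])[CH2:1][S@@:7](C)=[N:6]S(=O)(=O)c1cccnc1>>C[C:8]([CH2:4][N:6](S(=O)(=O)c1cccnc1)[S:7]C)=[CH2:1]`.

In the reactant, S7 carries a methyl group, the allylic carbon C1 and a double bond to N6. N6 in turn carries the sulfonyl group with its pyridine ring. C1 is joined to C8, which bears a methyl group and a double bond to the terminal carbon C4. In the product, N6 is bonded to C4, to S7 and to the sulfonyl group, and S7 keeps its methyl group and its bond to N6. C4-N6 forms and C1-S7 breaks. C8-C1 rises to a double bond, and C4-C8 and N6-S7 each drop to a single bond.

The step drawn here, read from left to right, is a [2,3] rearrangement of an allyl sulfilimine to an N-allyl sulfenamide.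

The forecaster reasoned that this would be one smooth move through a cyclic arrangement of S7, N6, C4, C8 and C1, with no intermediate along the way. The forecaster thought that the nitrogen would be a ready internal attacker for the far alkene carbon. Sulfur should leave the allylic carbon easily. The sulfonyl group on nitrogen was thought to slow the attack a little. The forecaster argued that a strong driving force should make up for that, with a formally ylidic sulfur-nitrogen bond traded for an ordinary sulfenamide. The forecaster concluded that the step would be clearly exothermic, and that a figure for the barrier could be set from this balance. The forecaster reasoned that an exothermic step should have a transition state that looks more like the reactant than the product. C1-S7 should then be stretched only moderately beyond a normal single bond. C4-N6 should still be long at that point, short of its final single-bond length. The forecaster judged the transition state to be early.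

Now to the calculation, starting with the energy. Energies are given in electronic energy at ωB97M-V/def2-TZVP//B3LYP-D3(BJ)/def2-SVP in the gas phase and a barrier is counted from the reactant at its lowest located minimum, unless something else is named. Across the whole step there is a reaction energy that comes to -18.7 kcal/mol in electronic energy between the reactant and the product, each at its lowest located minimum at ωB97M-V/def2-TZVP//B3LYP-D3(BJ)/def2-SVP in the gas phase. For the climb to the saddle point, the calculation gives a barrier of 20.1 kcal/mol in electronic energy above the reactant at its lowest located minimum at ωB97M-V/def2-TZVP//B3LYP-D3(BJ)/def2-SVP in the gas phase. The blind forecast of 20.0 kcal/mol for the barrier in electronic energy above the reactant at its lowest located minimum at ωB97M-V/def2-TZVP//B3LYP-D3(BJ)/def2-SVP in the gas phase was 0.1 kcal/mol too low, which counts as a hit.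

What does that saddle point look like? The optimised structure has a single imaginary frequency of 230i cm-1, and of the stretching of the two forming and breaking bonds in the imaginary mode, C4-N6 makes up 54%. In the same motion, of the stretching of the two forming and breaking bonds in the imaginary mode, C1-S7 makes up 46%.

Next comes the bond that has to be made. This bond comes with a C4-N6 distance of 1.47 Å at the product end of the path and a C4-N6 distance of 2.37 Å at the transition state. The forecast of 2.15 Å for C4-N6 was 0.22 Å too short.

Now the bond that has to go. Here the path opens with a C1-S7 distance of 1.88 Å at the reactant end of the path and reaches a C1-S7 distance of 2.40 Å at the transition state. The forecast of 2.35 Å for C1-S7 was 0.05 Å too short, which counts as a hit.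

That leaves the bonding itself. Charges are IAO charges and bond orders are Wiberg bond orders in the IAO basis, at B3LYP-D3(BJ)/def2-SVP. The saddle point holds C4-N6 with a bond order of 0.24 at the transition state and C1-S7 with a bond order of 0.39. The carbon chain of the allyl unit has C8-C1 with a bond order of 1.37 and C4-C8 with a bond order of 1.54. On sulfur the path opens with S7 with a charge of 0.87 e at the reactant end of the path and arrives at S7 with a charge of 0.57 e at the transition state. On nitrogen the same two points give N6 with a charge of -0.98 e at the reactant end of the path and N6 with a charge of -0.84 e at the transition state.

Along the path the bonds change in one stage, and along the path C4-N6 lags behind C1-S7. C4-N6 has covered 24% of the way to its product bond order at the transition state, while C1-S7 has covered 53% of the way to its product bond order. On average the two forming and breaking bonds stand at 38% of their change in bond order. The blind forecast that the transition state would be early holds: the saddle point is early.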